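`C=[N:6][O:1][C:9](=O)[OH:8]`

N6 carries a methylene end through a double bond and is joined to O1. O1 links it to C9, which also bears a carbonyl oxygen and the hydroxyl oxygen O8. The step as drawn is `C=[N:6][O:1][C:9](=O)[OH:8]>>O=[C:9]=[O:1].C=[N:6][OH:8]`.

O8-N6 forms, O1-N6 breaks and C9-O8 breaks, while C9-O1 rises to a double bond. The hydroxyl oxygen thus moves from C9 to N6, and carbon dioxide leaves. The reacting atoms N6, O1, C9 and O8 form a ring of four atoms at the transition state.

The forecaster reasoned that O1-N6 should be a weak bond that gives way easily. It thought carbon dioxide would be a very stable fragment to release. The forecaster judged that these gains should be weighed against the cost of the four-atom ring and a poorly placed nitrogen lone pair. It expected O1-N6 to stretch ahead of C9-O8 because the carbonyl oxygen on C9 should resist losing O8 until O8 had found some bonding to N6. The transition state was expected to sit about midway, with both bonds partly broken. Both cleavages should be coupled through the same ring, so the path should run as one continuous stage.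

What follows is electronic energy at B3LYP-D3(BJ)/def2-SVP in the gas phase wherever nothing else is named, with each barrier counted from the minimum at the reactant end of the path. The bond orders are of Wiberg's kind, in the IAO basis.

Look at O8-N6, O1-N6 and C9-O8 on the way up. 27% into the stretch of the path in which the bonds change, the electronic energy at B3LYP-D3(BJ)/def2-SVP in the gas phase stands at 42.1 kcal/mol above the minimum at the reactant end of the path; O8-N6 is 2.19 Å long (bond order 0.04), O1-N6 is 1.93 Å long (0.72), C9-O8 is 1.37 Å long (0.99).

Where does the transition state lie? The transition state lies at 51% of the stretch of the path in which the bonds change. As for its position, the blind forecast that the transition state would be central holds: judged by how far the bond changes have come at the transition state, 47% on average (under 40% early, over 60% late), the transition state is central; the per cent of the stretch says where it lies on the way, which is another measure.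

How high is the saddle point? The calculation gives a barrier in electronic energy above the minimum at the reactant end of the path at ωB97M-V/def2-TZVP//B3LYP-D3(BJ)/def2-SVP in the gas phase that comes to 69.0 kcal/mol. On the path itself the saddle point stands at a barrier in electronic energy above the minimum at the reactant end of the path at B3LYP-D3(BJ)/def2-SVP in the gas phase that comes to 64.0 kcal/mol. The blind forecast of 38.0 kcal/mol for the barrier in electronic energy above the minimum at the reactant end of the path at B3LYP-D3(BJ)/def2-SVP in the gas phase was 26.0 kcal/mol too low.

Take the two bonds that break. O1-N6 is half changed at 43% of the stretch of the path in which the bonds change, and C9-O8 is half changed at 61% of that stretch. At the transition state, O1-N6 is further along than C9-O8. On the timing of these two, the blind forecast that O1-N6 would change before C9-O8 along the path has the numbers leaning in its favour: they put O1-N6 ahead, though not by enough on every measure for a firm call.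

The forecast that the path would run in one stage holds: the path runs in one stage.

Return to O8-N6, O1-N6 and C9-O8 on the way down. 98% into the stretch of the path in which the bonds change, the electronic energy at B3LYP-D3(BJ)/def2-SVP in the gas phase stands at 8.2 kcal/mol above the minimum at the reactant end of the path; O8-N6 is 1.46 Å long (bond order 0.98), O1-N6 is 2.44 Å long (0.01), C9-O8 is 2.05 Å long (0.13).

The point at 98% of that stretch is not the path's end: its energy stands 17.6 kcal/mol above the minimum at the product end of the path. The whole step has a -9.4 kcal/mol reaction energy in electronic energy between the minima at the two ends of the path at B3LYP-D3(BJ)/def2-SVP in the gas phase.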